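The forecaster looked at `COC(=O)C[N+:6](=[CH2:2])[O-:7].CN(C)[C:4]#[C:9]C>>COC(=O)C[N:6]1[CH2:2][C:4](N(C)C)=[C:9](C)[O:7]1` and reasoned that two bonds would form in a single cyclic array, each of them partly made at the transition state. The step drawn here, read from left to right, is a 1,3-dipolar cycloaddition of a nitrone to an alkyne. Partner A is `[CH2:2]=[N+:6]([O-:7])CC(=O)OC`, which bears C2, N6 and O7, and partner B is `C[C:9]#[C:4]N(C)C`, which bears C4 and C9.

The drawing can be read atom by atom. C2 is the methylene end of partner A and is double-bonded to N6. N6 bears the formal positive charge, O7 bears the formal negative charge, and N6 also carries the side chain with the ester group. In partner B, C4 carries the dimethylamino group and C9 carries a methyl group, and these two carbons are joined by a triple bond. Two bonds must form, C2-C4 and O7-C9, and the atoms C2, N6, O7, C9 and C4 end up in one five-membered ring. C2-N6 drops to a single bond, and the product shows C4 and C9 joined by a double bond.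

The forecaster expected the dimethylamino group on C4 to push electron density onto C9, which would make C9 the nucleophilic end of the alkyne. It reasoned that C2 would be the electrophilic end of partner A and that O7 would be its nucleophilic end. The forecaster argued that the pairing drawn here would bring O7 to C9, and it judged this a mismatch of two nucleophilic ends. The forecaster concluded that neither new bond would gain a head start from charge complementarity, so both should have similar lengths. It guessed that C2-C4 would be a little shorter than O7-C9. Partial bonds of that kind should place the transition state midway along the path. The forecaster reasoned that the electron-rich alkyne and the good nitrone would hold the barrier down, and it argued that the mismatch should push the barrier up.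

The calculation begins with the separate partners. Partner A has the HOMO of partner A at -6.1 eV at B3LYP-D3(BJ)/def2-SVP and the LUMO of partner A at -0.7 eV at B3LYP-D3(BJ)/def2-SVP. Partner B has the HOMO of partner B at -5.2 eV at B3LYP-D3(BJ)/def2-SVP and the LUMO of partner B at 1.5 eV at B3LYP-D3(BJ)/def2-SVP. Pairing these orbitals across the two molecules gives two gaps: the gap from the HOMO of partner A to the LUMO of partner B at B3LYP-D3(BJ)/def2-SVP, 7.6 eV, is larger than the gap from the HOMO of partner B to the LUMO of partner A at B3LYP-D3(BJ)/def2-SVP, 4.5 eV.

What kind of path connects the two ends? Along the path the bonds change in one stage. At the transition state the reacting atoms form a ring of five atoms.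

Now the energies. Unless something else is named, an energy here is an electronic energy at ωB97M-V/def2-TZVP on geometries from B3LYP-D3(BJ)/def2-SVP in the gas phase and a barrier is counted from the complex of the two partners. How much does a surrounding medium move the barrier? The barrier, counted from the complex of the two partners, moves by 0.6 kcal/mol on the way from the gas phase into a conductor-like polarizable continuum model of toluene, at B3LYP-D3(BJ)/def2-SVP, in electronic energy: the two values count as about the same. With the other continuum treatment of that medium, the barrier, counted from the complex of the two partners, moves by 0.7 kcal/mol on the way from the gas phase into the SMD (solvation model based on density) continuum model of toluene, at B3LYP-D3(BJ)/def2-SVP, in electronic energy: the two values count as about the same. For the second medium, the barrier, counted from the complex of the two partners, rises by 1.1 kcal/mol on the way from the gas phase into a conductor-like polarizable continuum model of acetonitrile, at B3LYP-D3(BJ)/def2-SVP, in electronic energy.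

What does the choice of method do to the height of the saddle point? Keeping the structures of the saddle point and of the minima on both sides as B3LYP-D3(BJ)/def2-SVP gave them, the barrier in electronic energy above the complex of the two partners in the gas phase is 17.3 kcal/mol at B3LYP-D3(BJ)/def2-SVP, 20.8 kcal/mol at B3LYP/6-31G(d), 19.6 kcal/mol at M06-2X/6-311+G(d,p), 22.2 kcal/mol at ωB97X-D/def2-TZVP and 19.6 kcal/mol at ωB97M-V/def2-TZVP. The blind forecast of 17.0 kcal/mol for the barrier in electronic energy above the complex of the two partners at ωB97M-V/def2-TZVP//B3LYP-D3(BJ)/def2-SVP in the gas phase turned out 2.6 kcal/mol too low. For the step as a whole, the calculation arrives at a reaction energy of -48.5 kcal/mol at ωB97M-V/def2-TZVP//B3LYP-D3(BJ)/def2-SVP in the gas phase, in electronic energy, between the minima at the two ends of the path.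

The geometry of the saddle point comes next. Its carbon-carbon contact is C2-C4 at 2.31 Å at the transition state. The forecast of 2.20 Å for C2-C4 turned out 0.11 Å too short, which counts as a hit. Across the ring, the carbon-oxygen contact is O7-C9 at 2.13 Å. The forecast of 2.28 Å for O7-C9 turned out 0.15 Å too long, which counts as a hit. The guess that C2-C4 would be a little shorter than O7-C9 does not hold, however: O7-C9 is the shorter contact. The finished ring has C2-C4 at 1.52 Å at the product end of the path and O7-C9 at 1.37 Å.

How far have the bonds come at the saddle point? Charges are IAO charges and bond orders are Wiberg bond orders in the IAO basis, at B3LYP-D3(BJ)/def2-SVP. The new bonds show a bond order of 0.30 for C2-C4 at the transition state and a bond order of 0.29 for O7-C9. The three bonds of the old framework show a bond order of 1.41 for C2-N6, a bond order of 2.32 for C4-C9 and a bond order of 1.23 for N6-O7. C2-C4 stands at 30% of its change in bond order, and O7-C9 stands at 28% of its change in bond order. At the transition state, C2-C4 and O7-C9 are about equally far along, with a synchronicity of 0.96 at the transition state. The two forming bonds have made 29% of their change in bond order on average at the transition state. The blind forecast that the transition state would be central does not hold: the transition state is early.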